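`COC(OC)[C@H:6]([CH:5]=[CH2:7])[N+:3](C)(C)[O-:8]>>COC(OC)/[CH:6]=[CH:5]\[CH2:7][O:8][N:3](C)C`

`C[N+:3](C)([C@@H:6](c1ccc(Br)cc1)[CH:5]=[CH2:7])[O-:8]>>C[N:3](C)[O:8][CH2:7]/[CH:5]=[CH:6]\c1ccc(Br)cc1`

Each of the two reactions drawn here, read from left to right, is a [2,3]-Meisenheimer rearrangement of an allylic amine oxide.

Same core in the dimethoxymethyl member and the 4-bromophenyl member: a tertiary amine oxide. N3 carries a formal plus charge, O8 a formal minus charge, and N3 also holds two methyl groups and C6. C6 is a stereocentre with one hydrogen, and it is attached to the vinyl unit of C5 and C7, where C7 is the terminal methylene carbon. In both reactions, C7-O8 forms and C6-N3 breaks. C5-C6 rises to a double bond and C7-C5 drops to a single bond. The nitrogen-oxygen bond stays in place.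

The one change is the group on C6. The dimethoxymethyl member has a carbon bearing two methoxy groups and one hydrogen there; the 4-bromophenyl member has a benzene ring with bromine opposite the point of attachment. Either group sits directly on a reacting atom, at one end of the bond that breaks, and stays attached to C6 throughout.

The products are neutral molecules with an open-chain core. O8 links N3 to C7, and C5 and C6 are the alkene carbons, drawn cis, with each member's group on C6.

Both members' barriers are counted from the reactant at its lowest located minimum; the geometries come from B3LYP-D3(BJ)/def2-SVP for both levels; all barriers here are electronic energies in the gas phase; at 1.0 kcal/mol or less a gap counts as too close to call.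

At B3LYP/def2-SVP, the dimethoxymethyl member has a barrier of 16.5 kcal/mol and the 4-bromophenyl member one of 11.8 kcal/mol, a gap of 4.7 kcal/mol with the 4-bromophenyl member as the lower.

The dimethoxymethyl member's barrier stands at 15.8 kcal/mol and the 4-bromophenyl member's at 11.1 kcal/mol at B3LYP-D3(BJ)/def2-SVP; between the two lies a gap of 4.7 kcal/mol, the 4-bromophenyl member being the lower.

The change from B3LYP/def2-SVP to B3LYP-D3(BJ)/def2-SVP moves the dimethoxymethyl member's barrier by -0.7 kcal/mol and the 4-bromophenyl member's by -0.7 kcal/mol; the gap, the 4-bromophenyl member's barrier less the dimethoxymethyl member's, stays at -4.7 kcal/mol: unchanged to the tenth.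

For the 68 pairs counted in this class, which 48 reactions make up, the sizes of the moves have these medians: 0.7 kcal/mol for a barrier, 0.4 kcal/mol for a gap; for eight of ten gaps the move is 0.6 kcal/mol or less; where the gap is called at B3LYP/def2-SVP, in 39 pairs, the order holds at B3LYP-D3(BJ)/def2-SVP in 33, turns in none and is too close to call in 6; the count takes in this pair too.

With a further pair of the class in view, the gap at B3LYP-D3(BJ)/def2-SVP is estimated as the gap at B3LYP/def2-SVP, plus or minus 0.6 kcal/mol in eight cases of ten; a single barrier moves further, though by less than twice as much: 0.7 kcal/mol in the median against 0.4 kcal/mol; none of these numbers says how accurate either level is.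

Worked on this pair: a move of 0.0 kcal/mol, within the allowance of 0.6 kcal/mol; the order of the two holds, with the 4-bromophenyl member the lower at B3LYP/def2-SVP as at B3LYP-D3(BJ)/def2-SVP.

How often such an estimate holds was counted on some computed cases of the class; for further cases it may hold less often.

B3LYP-D3(BJ)/def2-SVP puts the barriers too low: on the same geometries ωB97M-V/def2-TZVP gives 26.9 kcal/mol for the dimethoxymethyl member and 22.7 kcal/mol for the 4-bromophenyl member.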